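`O=c1o[cH:9][cH:4][cH:1][c:8]1C(F)(F)F.[CH:3]#[CH:2]>>O=C1O[C@H:9]2[CH:4]=[CH:1][C@:8]1(C(F)(F)F)[CH:3]=[CH:2]2`

`O=c1o[cH:9][cH:4][cH:1][c:8]1Cl.[CH:3]#[CH:2]>>O=C1O[C@@H:9]2[CH:4]=[CH:1][C@@:8]1(Cl)[CH:3]=[CH:2]2`

The two reactions shown share their class: either one, taken from left to right as drawn, is a Diels-Alder reaction of a 2-pyrone with an alkyne.

The single change between the two reactions is the group on C8: the trifluoromethyl group in the trifluoromethyl member, the chloro group in the chloro member. In each member the left-hand side holds two molecules, the substituted pyrone and the alkyne, whose carbons are C3 and C2. The pyrone is a six-membered ring of five carbons and one oxygen, with a carbonyl group on a ring carbon next to the ring oxygen. The right-hand side holds one bicyclic molecule: a six-membered carbocycle spanned by a bridge made of the carbonyl carbon and the ring oxygen of the pyrone. Two new bonds stand there, C8-C3 and C9-C2, and no pair of atoms has lost its bond. C3-C2, a triple bond on the left, is a double bond on the right. C1-C4 rises to a double bond, while C8-C1 and C4-C9 drop to single bonds. On both sides the changed group sits directly on C8, an atom that takes a new bond; on the right C8 carries that group, C3, C1 and the carbonyl carbon. C9, the other atom that takes a new bond, stands three bonds from C8, through C1 and C4.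

Right-hand side less left-hand side, taken between the separate, relaxed molecules of the two sides: that is either member's reaction energy; a difference of 1.0 kcal/mol or less is too close to call; above that, the lower reaction energy is the more negative or less positive one; the reaction energies compared come from the single level B3LYP-D3(BJ)/def2-SVP, for the gas phase; the same structures, optimised at B3LYP-D3(BJ)/def2-SVP, are used for both kinds of energy, and the harmonic frequencies come from that level; in the free energies the temperature is 298.15 K and each molecule is an ideal gas at 1 atm; both reactions join two molecules into one; the entropy lost with the free motion of two molecules enters only the free energy, with a plus sign.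

In electronic energy the trifluoromethyl member shows a reaction energy of -38.8 kcal/mol, the chloro member one of -36.8 kcal/mol: the trifluoromethyl member is lower in reaction energy by 2.0 kcal/mol.

The reaction energies in free energy are -22.6 kcal/mol (the trifluoromethyl member) and -21.0 kcal/mol (the chloro member): a difference of 1.6 kcal/mol, and the trifluoromethyl member lies lower.

On paper, the chloro member's reaction forwards and the trifluoromethyl member's backwards add up to an exchange, whose energy is the chloro member's reaction energy less the trifluoromethyl member's.

On going from electronic energy to free energy the reaction energy of the trifluoromethyl member shifts by +16.2 kcal/mol, the one of the chloro member by +15.8 kcal/mol; the difference between the two changes by 0.4 kcal/mol, from +2.0 kcal/mol to +1.6 kcal/mol.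

For 533 pairs from 315 reactions of the class, the median sizes are 17.9 kcal/mol for the shift of a reaction energy and 0.6 kcal/mol for the change of a difference; in eight pairs out of ten the change stays at 1.9 kcal/mol or less; of 414 pairs with a lower member in electronic energy, that member is still the lower in free energy in 359, the other one in 2, and the call is too close in 53; this pair is part of that count.

On a further pair from this class, the difference in electronic energy serves as the estimate in free energy, to within 1.9 kcal/mol eight times out of ten; of the 414 ranked pairs the ranking survives in 359; single reaction energies are shifted at least twice as much, 17.9 kcal/mol against 0.6 kcal/mol in the median; agreement between the two settings is counted; the accuracy of the harmonic treatment is a separate matter.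

For this pair the rule is off by 0.4 kcal/mol, a miss within the 1.9 kcal/mol that covers eight pairs in ten; the trifluoromethyl member stays the lower member, in electronic energy and in free energy.

How often such an estimate holds was counted on some computed cases of the class; for further cases it may hold less often.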